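At the reactant end of the path, every bond stands as drawn in the two separate molecules: `[CH:3]#[N+:6][CH2-:1].C[C:5](CC#N)=[CH2:2]>>C[C@@:5]1(CC#N)[CH2:1][N:6]=[CH:3][CH2:2]1`. In `[CH:3]#[N+:6][CH2-:1]` a chain of three heavy atoms runs from C3 through N6 to C1. C3 carries one hydrogen and is triply bonded to N6, while C1 is a methylene carbon singly bonded to N6. N6 bears the formal positive charge and C1 the formal negative charge, so this reactant is neutral overall, with its two formal charges on neighbouring atoms. In `[CH2:2]=[C:5](C)CC#N` the terminal methylene carbon C2 is doubly bonded to C5, and C5 also bears a methyl group and a cyanomethyl group.

As drawn, from left to right, this step is a 1,3-dipolar cycloaddition of a nitrile ylide to an alkene. Two bonds form, C3-C2 and C1-C5, and each joins an end of the three-atom chain to an end of the carbon-carbon double bond. C2-C5 drops to a single bond, and C3-N6 drops from a triple to a double bond. The product is a five-membered ring with one carbon-nitrogen double bond and no formal charge. C3, N6 and C1 of the first reactant and C2 and C5 of the second make up that ring. The methyl and cyanomethyl groups stay on C5, which then has four carbon neighbours and is a stereocentre as drawn.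

In what follows, unless the sentence names something else, read every energy as electronic energy at B3LYP-D3(BJ)/def2-SVP in the gas phase and every barrier as measured from the complex of the two partners. Further, by bond order is meant the Wiberg bond order in the IAO basis, by charge the IAO charge. Each point on the path is described by its energy and by the length and bond order of C3-C2 and C1-C5. The atom pairs to look at are C3 with C2 and C1 with C5. In the calculation, the point at 3% of the stretch of the path in which the bonds change has an electronic energy at B3LYP-D3(BJ)/def2-SVP in the gas phase of 6.8 kcal/mol above the complex of the two partners, with 2.73 Å for C3-C2 (bond order 0.07), 2.85 Å for C1-C5 (0.05).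

How high is the barrier? The calculation finds a barrier that comes to 11.5 kcal/mol in electronic energy above the complex of the two partners at B3LYP-D3(BJ)/def2-SVP in the gas phase. Beside it stands a barrier that comes to 13.7 kcal/mol in electronic energy above the complex of the two partners at ωB97M-V/def2-TZVP//B3LYP-D3(BJ)/def2-SVP in the gas phase. Where does the transition state lie? The transition state comes at 34% of the stretch of the path in which the bonds change. How far have the two forming bonds come at that saddle point? At the transition state the two forming bonds stand, on average, at 25% of their change in bond order; under 40% counts as early and over 60% as late, so it is early; the per cent of the stretch measures something else, the place on the way. The path has a single stage.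

What do C3-C2 and C1-C5 look like on the product side of the transition state? The point at 74% of the stretch of the path in which the bonds change has an electronic energy at B3LYP-D3(BJ)/def2-SVP in the gas phase of 17.0 kcal/mol below the complex of the two partners, with 1.90 Å for C3-C2 (bond order 0.81), 2.06 Å for C1-C5 (0.74).

From the point at 74% of that stretch the energy has 48.0 kcal/mol yet to fall to the minimum at the product end of the path. The path as a whole has a -65.0 kcal/mol reaction energy in electronic energy between the minima at the two ends of the path at B3LYP-D3(BJ)/def2-SVP in the gas phase. This step's reaction energy is better taken from ωB97M-V/def2-TZVP, which on the same geometries gives -72.4 kcal/mol.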